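We begin on the board with the rings: a six-membered dienone ring shares a single spiro carbon with a seven-membered ring, and that seven-membered ring also shares a bond with the thiophene ring of a benzothiophene. Here is the molecule: `O=C1C=CC2(C=C1)C[CH2:3][N:2]([C:1]([C:5](F)(F)F)=[O:6])[CH2:4]c1c2sc2ccccc12`

The benzene ring of the benzothiophene sits at the far edge of the drawing, away from the nitrogen. The moving part is C1-N2, which joins carbonyl carbon C1, bearing O6 and the trifluoromethyl carbon C5, to ring nitrogen N2. We find N2 between methylene carbons C3 and C4, and C4 is attached to the thiophene ring. What happens here is a rotation around the carbon-nitrogen bond in a tertiary amide. Start and end carry the same drawing, and every bond stays in place. The geometries and energies were produced by OrbMol v2 (a neural network potential).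

The forecaster, given only the drawing and the motion, began with the donation of the nitrogen lone pair into the carbonyl, which gave C1-N2 its partial double-bond character. The trifluoromethyl group on C1 made that carbon electron-poor and strengthened the donation, yet it also took away some carbonyl stabilisation and pressed against the ring carbon on its side, and these effects partly offset one another, leaving a barrier near that of a simple dialkyl amide or slightly above. With no surroundings to reward the polar starting form, the forecaster took a little off for the gas phase. The seven-membered ring looked flexible enough to let N2 pyramidalise at the saddle without tying up its lone pair, the rotamers looked close in energy, and the spiro dienone looked too far away to matter. At the saddle the forecaster pictured a pyramidal nitrogen with conjugation lost and a clearly longer axis, and committed to a firm figure for the barrier and for that length.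

Now we turn to the calculation. The zero is the starting form, in gas-phase electronic energy. The path from the start carries a 17.5 kcal/mol barrier. One initial conformer lies behind the barrier. Past the saddle we come down into the second minimum. The end lies at 0.2 kcal/mol against the start, which counts as level. The side of O6 is held by C3 in the first minimum and by C4 in the second minimum. Now we follow the torsions on the board. The dihedral angle O6-C1-N2-C3 moves from about 0° through 64° in the transition state to about 175°. The torsion angle O6-C1-N2-C4 reads -63° at the transition state, against about 170° in the first minimum and about 0° in the second minimum. At the transition state both groups on N2 lean toward O6, one on each face of the carbonyl plane. Then we read the nitrogen. The angle sum at N2 reads about 335° in the transition structure, against 360° in the first minimum and 360° in the second minimum. Only one of the two ways over the top was computed. C1-N2 reads 1.42 Å in the transition state, against 1.35 Å in the first minimum and 1.35 Å in the second minimum. In the first minimum C1-O6 is 1.21 Å, at the transition state 1.20 Å, in the second minimum 1.21 Å. C1-C5 is 1.55 Å in the first minimum, 1.54 Å in the transition structure and 1.55 Å in the second minimum. The potential mimics ωB97M-V with def2-TZVPD. We now set the forecast beside the calculation. For the barrier the guess, 17.5 kcal/mol, equals what was computed. The guess for the axis at the transition state, 1.44 Å, was 0.02 Å too long.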